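`COC(=O)[c:3]1c(=O)o[cH:9][cH:1][cH:2]1.c1coc([CH:6]=[CH2:5])n1`

Two bonds have to be made, C3-C5 and C9-C6, in the reaction `COC(=O)[c:3]1c(=O)o[cH:9][cH:1][cH:2]1.c1coc([CH:6]=[CH2:5])n1>>COC(=O)[C@@:3]12C(=O)O[C@@H:9]([CH:1]=[CH:2]1)[C@H:6](c1ncco1)[CH2:5]2`. The step drawn here, read from left to right, is a Diels-Alder reaction of a 2-pyrone with an alkene.

Nothing is broken outright as drawn; every other change is a change of bond order within the two reacting carbon chains. The pyrone `COC(=O)[c:3]1[cH:2][cH:1][cH:9]oc1=O` is a six-membered lactone ring in which the ring oxygen links the lactone carbonyl carbon to C9. Written with localised bonds, its ring has double bonds at C3-C2 and C1-C9, joined through the single bond C2-C1. C3 carries a methyl ester group, is bonded to the lactone carbonyl carbon and bears no hydrogen. C9 bears the ring oxygen and one hydrogen, while C1 and C2 bear one hydrogen each. The alkene `[CH2:5]=[CH:6]c1ncco1` is an oxazole with a vinyl group on the ring carbon that stands between nitrogen and oxygen. C6 bears the oxazole and one hydrogen; C5 is a methylene end. The methylene end C5 bonds to the ester-bearing C3, and C6 bonds to the oxygen-bearing C9. C3-C2 drops to a single bond, as do C1-C9 and C5-C6, and C2-C1 rises to a double bond.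

The product `COC(=O)[C@:3]12[CH:2]=[CH:1][C@H:9](OC1=O)[C@H:6](c1ncco1)[CH2:5]2` has a new six-membered carbocycle made of C3, C2, C1, C9, C6 and C5. C3 and C9 are now bridgeheads, linked by the lactone bridge, by the alkene C2-C1 and by C5-C6.

Geometries from B3LYP-D3(BJ)/def2-SVP; on them electronic energies in the gas phase, barriers from the separated molecules. This step's barrier is 14.3 kcal/mol at B3LYP-D3(BJ)/def2-SVP and 18.1 kcal/mol at ωB97M-V/def2-TZVP: it moves by +3.8 kcal/mol. Of its class 36 steps are computed alike: for them that move has a median of +4.8 kcal/mol, and eight of ten lie between +3.9 kcal/mol and +6.6 kcal/mol: this step lies under the lower end of that span. What to allow for on a next step of this class computed alike: 1.8 kcal/mol around the barrier at B3LYP-D3(BJ)/def2-SVP with the class's median added, as in eight of ten or more of these steps. This step's own sum, 19.1 kcal/mol, misses its barrier at ωB97M-V/def2-TZVP by 1.0 kcal/mol: within the allowance; that allowance is the span's longer side: a step can lie beyond the nearer end of the span and within the allowance; taken as it is, the barrier at B3LYP-D3(BJ)/def2-SVP misses that at ωB97M-V/def2-TZVP by 3.8 kcal/mol; this step is itself among the 36 steps counted.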